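`C[C:9]1=[N+:4]([O-:3])CCC1.COCC[C:5]#[CH:6]`

At the saddle point of this step the reacting atoms form a ring of five atoms, C9, N4 and O3 from one molecule and C5 and C6 from the other: `C[C:9]1=[N+:4]([O-:3])CCC1.COCC[C:5]#[CH:6]>>COCC[C:5]1=[CH:6][C@@:9]2(C)CCC[N:4]2[O:3]1`. The step drawn here, read from left to right, is a 1,3-dipolar cycloaddition of a nitrone to an alkyne.

On the left, C9 carries a methyl group and is doubly bonded to N4, which has a formal positive charge and bears the negatively charged O3. Both C9 and N4 belong to a five-membered ring. In the second molecule, C5 and C6 are joined by a triple bond at the end of a chain, C6 carries a hydrogen, and C5 carries the two-carbon arm that ends in a methoxy group. Reading across to the product, two bonds form: C9-C6 and O3-C5. C9-N4 drops to a single bond, and C6-C5 stands as a double bond in the product, which holds two rings fused along C9-N4.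

The saddle point and the minima on both sides were optimised at B3LYP-D3(BJ)/def2-SVP, and each other level in this discussion is a single point on those geometries. How high is the barrier, what is the energy of the step from end to end, and how far do these numbers differ from level to level? The discussion concerns these levels and this one saddle point.

Here the level is B3LYP-D3(BJ)/def2-SVP in the gas phase, energies are told in electronic energy and a barrier is measured from the separated molecules, save where something else is named. On that footing the calculation arrives at a barrier that comes to 7.2 kcal/mol in electronic energy above the separated molecules at B3LYP-D3(BJ)/def2-SVP in the gas phase. From end to end, the step has a reaction energy of -47.7 kcal/mol in electronic energy between the separate, relaxed molecules of the two sides at B3LYP-D3(BJ)/def2-SVP in the gas phase.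

Next, the functional is exchanged while the basis set stays as it was. On those geometries the single points yield a barrier that comes to 6.5 kcal/mol in electronic energy above the separated molecules at PBE0-D3(BJ)/def2-SVP//B3LYP-D3(BJ)/def2-SVP in the gas phase. For the step as a whole there is a reaction energy of -53.8 kcal/mol in electronic energy between the separate, relaxed molecules of the two sides at PBE0-D3(BJ)/def2-SVP//B3LYP-D3(BJ)/def2-SVP in the gas phase. In electronic energy in the gas phase, the change from B3LYP-D3(BJ)/def2-SVP to PBE0-D3(BJ)/def2-SVP//B3LYP-D3(BJ)/def2-SVP moves the barrier, counted from the separated molecules, by 0.7 kcal/mol: the two values count as about the same.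

The remaining level, again on those geometries, exchanges both the functional and the basis set. Here the saddle point stands at a barrier that comes to 16.7 kcal/mol in electronic energy above the separated molecules at ωB97X-D/def2-TZVP//B3LYP-D3(BJ)/def2-SVP in the gas phase. The two ends of the step are separated by a reaction energy of -44.4 kcal/mol in electronic energy between the separate, relaxed molecules of the two sides at ωB97X-D/def2-TZVP//B3LYP-D3(BJ)/def2-SVP in the gas phase. In electronic energy in the gas phase, the change from B3LYP-D3(BJ)/def2-SVP to ωB97X-D/def2-TZVP//B3LYP-D3(BJ)/def2-SVP raises the barrier, counted from the separated molecules, by 9.5 kcal/mol.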